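Which bonds have to be made and which have to change in `N#Cc1ccc([C:2]#[N+:3][S-:4])cc1.CS[CH:5]=[CH2:7]>>CS[C@@H:5]1[C:2](c2ccc(C#N)cc2)=[N:3][S:4][CH2:7]1`? Two bonds form, C2-C5 and S4-C7. No bond breaks outright. C2-N3, a triple bond as drawn on the left, drops to a double bond. C5-C7, a double bond as drawn on the left, drops to a single bond.

The step drawn here, read from left to right, is a 1,3-dipolar cycloaddition of a nitrile sulfide to an alkene.

What is the nitrile sulfide as drawn? In `N#Cc1ccc([C:2]#[N+:3][S-:4])cc1` the three reacting atoms form a chain. C2 is triple-bonded to N3, and N3 is singly bonded to S4. The formal plus charge stands on N3 and the formal minus charge on S4.

What does this chain carry? C2 bears a phenyl ring, and that ring has a cyano group at the para position, across from the carbon attached to C2. N3 and S4 bear no further group.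

What is the alkene as drawn? It is methyl vinyl sulfide, `CS[CH:5]=[CH2:7]`, with a double bond between C5 and C7. C5 bears one hydrogen and the sulfur of a methylthio group. C7 is a methylene end with two hydrogens and no other group.

Which end meets which? C5, the carbon with the methylthio group, is joined to C2, the carbon with the aryl group. C7, the methylene end, is joined to S4. The carbon bearing the methylthio group thus comes to stand directly beside the carbon bearing the aryl group, and the methylene end comes to stand beside the sulfur of the former chain.

What stands at the end of the step? The product is `CS[C@@H:5]1[C:2](c2ccc(C#N)cc2)=[N:3][S:4][CH2:7]1`. Its new ring is five-membered and holds three carbons, one nitrogen and one sulfur. The product carries no formal charges. C2 keeps its aryl group and is joined to N3 by a double bond, and N3 stays attached to S4. C7 is a methylene group between S4 and C5. C5 keeps its hydrogen and its methylthio group, and it is a stereocentre, drawn here in one configuration.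

At B3LYP-D3(BJ)/def2-SVP in the gas phase: electronic energies, counted from the complex of the two partners; a bond's progress is the share made of its change in Wiberg bond order between the path's two ends. The step has a barrier of 15.0 kcal/mol and a reaction energy of -36.2 kcal/mol. The saddle point has C2-C5 at 2.29 Å (bond order 0.28) and S4-C7 at 2.66 Å (bond order 0.29).

The 410 steps of its class, computed alike, have a median of 27% for how far the two forming bonds have come at the saddle point, and eight of ten lie between 22% and 32%; here it is 29% on the mean: this step lies inside that span. Up to a reaction energy of -33.6 kcal/mol, their median, these steps make up the more downhill half, with saddle points at a median of 26%; the other half at 29%: in this class the bonds have come less far at the saddle points of the more downhill steps; this step is of the more downhill half. Three classes, computed alike and ordered by their median reaction energies, each with that median and, behind it, the median of how far the bonds have come at its saddle points: this step's class, 410 steps: -33.6 kcal/mol, 27%; a [3,3]-sigmatropic rearrangement of an allylic imidate to an amide (the Overman type), 90 steps: -19.1 kcal/mol, 45%; a 1,3-shift of a silyl group from nitrogen to oxygen, 46 steps: +9.2 kcal/mol, 51%. On a next step of this step's class allow for 5 points to either side of the class's median: eight of ten or more of its steps lie within that; less far the more downhill that next step is. B3LYP-D3(BJ)/def2-SVP puts this step's reaction energy too high: on the same geometries ωB97M-V/def2-TZVP gives -45.5 kcal/mol. At ωB97M-V/def2-TZVP the median reaction energy for this step's class would be about -44 kcal/mol in place of -33.6 kcal/mol.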